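The groups around the reacting atoms can be read from the reaction as drawn: `c1(c[cH:5][cH:3]n1C(=O)c1sc(Cl)cc1)/C=C1\C(N(c2c(Cl)cccc2Cl)c2c1cccc2)=O.[CH3:6]>>c12N(C(/C(c2cccc1)=C\C1=C[C@@H:5]([CH3:6])[CH:3]N1C(=O)c1ccc(Cl)s1)=O)c1c(cccc1Cl)Cl`. C3 carries one hydrogen and is bonded to the ring nitrogen, and that nitrogen bears a carbonyl group joined to a chlorothiophene ring. C5 carries one hydrogen and is bonded to C3 and to an unlabelled ring carbon. The ring carbon on the other side of the nitrogen holds the exocyclic alkene. C6 is the carbon of the methyl radical.

What happens here is an attack of a small carbon radical at a ring carbon of a five-membered aromatic ring. The new bond is C5-C6, and C5-C3 becomes a single bond. In the drawn product C5 bears the methyl group and the unpaired electron stands on C3.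

Working from the structures, the forecaster expected the radical on C3 to draw help only from the neighbouring nitrogen. The forecaster reasoned that the lone pair of that nitrogen would be partly drawn into the acyl group. It expected the addition to give up part of the ring's aromatic stabilisation. The electronic barrier should sit near that of methyl addition to an aromatic ring. The forecaster thought that joining two species would add an entropy cost on top. The transition state should be early with a long forming bond. It should be slightly less early than for a simple alkene because some aromatic stabilisation would be lost.

What does the saddle point look like? The calculation places C5-C6 at 2.16 Å in the transition structure and C5-C3 at 1.39 Å in the transition state. The guess of 2.27 Å for C5-C6 was 0.11 Å too long. The ring bond appears in three pictures: C5-C3 at 1.36 Å at the reactant end of the path, C5-C3 at 1.39 Å at the saddle and C5-C3 at 1.50 Å at the product end of the path. The product carries C5-C6 of length 1.54 Å at the end of the path.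

How large is the barrier? For the energies that come next, the scale is gas-phase free energy (Grimme's treatment of low modes, 298 K, 1 atm), from the isolated molecules. The source of the geometries and energies is a neural network potential, OrbMol v2. This step carries a 21.9 kcal/mol barrier. The blind forecast of 19.5 kcal/mol for the barrier lay 2.4 kcal/mol too low. The balance of the step stands at a -1.3 kcal/mol reaction energy between the separated, relaxed molecules of the two sides. The path was followed from a single initial conformer. The potential mimics ωB97M-V with def2-TZVPD. One shift fitted to DFT on similar steps raised the energy of the separated reactants by four tenths of a kcal/mol.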